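What sits on and next to the reacting atoms of `COC(=O)C[N+:2](=[CH2:6])[O-:5].C[C:4]#[C:1]Br>>COC(=O)C[N:2]1[CH2:6][C:1](Br)=[C:4](C)[O:5]1`?

The step drawn here, read from left to right, is a 1,3-dipolar cycloaddition of a nitrone to an alkyne.

What does the nitrone bring? In `[CH2:6]=[N+:2]([O-:5])CC(=O)OC`, N2 carries the formal positive charge and O5 the formal negative charge. N2 is joined to C6 by a double bond and to O5 by a single bond. C6 is a methylene end: it bears two hydrogens and no other group. The third substituent on N2 is a methylene carbon that leads on to a methyl ester, and that carbon and the ester group stand outside the reacting atoms.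

What does the alkyne bring? In `C[C:4]#[C:1]Br`, C1 and C4 are joined by a triple bond. C1 bears a bromine atom and C4 bears a methyl group. Neither carbon has a hydrogen, and the two ends of the triple bond differ.

Which atom meets which? The labels pair the methylene end of the nitrone with the bromine-bearing carbon and the oxygen of the nitrone with the methyl-bearing carbon. Two bonds form: C6-C1 and O5-C4.

What becomes of the multiple bonds? C6-N2 drops to a single bond. C1-C4 drops to a double bond.

What is new in the product? `COC(=O)C[N:2]1[CH2:6][C:1](Br)=[C:4](C)[O:5]1` has a five-membered ring and carries no formal charges. The ring's one double bond joins C1, which keeps its bromine, to C4, which keeps its methyl group. N2 is now a neutral ring nitrogen that bears the ester side chain.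

The geometries come from B3LYP-D3(BJ)/def2-SVP; the barriers, electronic energies in the gas phase, count from the separated molecules.

-10.3 kcal/mol: by so much this step's barrier moves from B3LYP/def2-SVP, 14.1 kcal/mol, to B3LYP-D3(BJ)/def2-SVP, 3.8 kcal/mol.

Of its class 194 steps are computed alike: for them that move has a median of -7.7 kcal/mol, and eight of ten lie between -9.1 kcal/mol and -6.1 kcal/mol: this step lies under the lower end of that span.

A next step of this class computed alike: its barrier at B3LYP/def2-SVP plus the class's median, give or take 1.6 kcal/mol, is what to expect at B3LYP-D3(BJ)/def2-SVP: it held in eight of ten or more of these steps.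

Tried on this step: 6.4 kcal/mol expected, 3.8 kcal/mol found at B3LYP-D3(BJ)/def2-SVP: off by 2.6 kcal/mol, outside the allowance.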